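On seeing `C/[N:3]=[C:1](C)/[C:8](C)=[CH:5]\O` and `C[C:8]1=[C:1](C)[N:3](C)[C@H:5]1O`, the forecaster thought of a thermal ring closure of a conjugated chain of four atoms. The chain runs from N3 through C1 and C8 to C5. N3 bears a methyl group, C1 and C8 bear one methyl group each, and C5 carries the hydroxyl group and a hydrogen. In the product N3 and C5 are joined, so the four reacting atoms make up a ring of four. The drawn structures show the whole change. C5-N3 forms. C1-N3 drops to a single bond. C8-C5 drops to a single bond. C1-C8 rises to a double bond.

The forecaster reasoned that closing so small a ring should be costly. It reasoned that the product would give up two conjugated double bonds for one isolated double bond. The nitrogen end was thought to be a poorer partner than a carbon end would be, since the forecaster held that the lone pair takes no part in the reacting electrons and that the open imine is the better stabilized form. The hydroxyl group on C5 was expected to help the new bond only slightly, and the methyl groups on C1 and C8 were expected to change the height only a little. From these points the forecaster expected a barrier above that of common pericyclic closures to wider rings. The forecaster argued that a closure with such an energy cost should have a transition state that looks like the product. It therefore expected the new bond to be already fairly short at the saddle point, and it expected the two ends of the chain to be rotated and pyramidalized there.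

The geometry comes next. The calculation finds C5-N3 measuring 2.12 Å at the transition state, against C5-N3 measuring 1.52 Å at the product end of the path. The saddle point has a single imaginary frequency of 474i cm-1, and the path has a single stage. For the electronic side, by bond order is meant the Wiberg bond order in the IAO basis, by charge the IAO charge, at B3LYP-D3(BJ)/def2-SVP. The calculation gives a bond order of 0.45 for C5-N3 at the transition state, and C5-N3 stands at 46% of its change in bond order. The three bonds of the old chain stand beside it: the calculation gives a bond order of 1.27 for C8-C5, a bond order of 1.39 for C1-C8 and a bond order of 1.43 for C1-N3. The two ends that meet can also be followed by their charges. At the start the calculation gives a charge of 0.08 e on C5 at the reactant end of the path and a charge of -0.27 e on N3. At the saddle point it gives a charge of 0.19 e on C5 at the transition state and a charge of -0.31 e on N3.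

What remains is the height of the path. On the convention, energies are given in electronic energy at ωB97M-V/def2-TZVP//B3LYP-D3(BJ)/def2-SVP in the gas phase, unless something else is named, and a barrier is counted from the minimum at the reactant end of the path. The calculation gives a 41.4 kcal/mol barrier in electronic energy above the minimum at the reactant end of the path at ωB97M-V/def2-TZVP//B3LYP-D3(BJ)/def2-SVP in the gas phase. For the step as a whole it gives a reaction energy of 6.7 kcal/mol in electronic energy between the minima at the two ends of the path at ωB97M-V/def2-TZVP//B3LYP-D3(BJ)/def2-SVP in the gas phase.

The guesses can now be taken one by one. On the height: the blind forecast of 39.0 kcal/mol for the barrier in electronic energy above the minimum at the reactant end of the path at ωB97M-V/def2-TZVP//B3LYP-D3(BJ)/def2-SVP in the gas phase came out 2.4 kcal/mol too low. On the length of the new bond: the blind forecast of 2.10 Å for C5-N3 at the transition state came out 0.02 Å too short, which counts as a hit. On the place of the saddle point along the path: the blind forecast that the transition state would be late does not hold: the saddle point is central.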